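On the reactant side a dimethylamino group is attached to a methylene carbon, and that methylene is bonded to a ketene carbon that carries a methyl group. The step under discussion is drawn as `C[C:8](=[C:3]=[O:9])[CH2:5][N:6](C)C>>C[C:8]([C:3](=[O:9])[N:6](C)C)=[CH2:5]`. By its class are meant the steps of two public data sets, computed anew, that share its pattern of bonds formed, broken and changed in order between the same elements.

C8 is the substituted carbon of the ketene: it bears the methyl group and the methylene carbon C5, and it is doubly bonded to C3. C3, the carbonyl carbon of the ketene, has two neighbours, C8 and O9, and carries no hydrogen. C5 carries two hydrogens and is bonded to C8 and to N6. N6 is the amine nitrogen, with two methyl groups and C5 as its three substituents. The two methyl groups on N6 and the methyl group on C8 take part in no bond change as drawn. No atom bears a formal charge on either side of the arrow.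

The change is a shift of the dimethylamino group from C5 to C3. These two atoms are both bonded to C8. As drawn, one bond forms and one breaks: the C5-N6 bond breaks and the N6-C3 bond forms. C8-C3 drops to a single bond, and C5-C8 rises to a double bond. C3-O9 is drawn as a double bond on both sides of the arrow. At the saddle point four of the five labelled atoms, C3, C5, C8 and N6, form a ring, and C3-O9 lies outside it. The product, `[CH2:5]=[C:8](C)[C:3](=[O:9])[N:6](C)C`, carries a dimethylamide group at C3 and a methylene end, C5, on C8.

Electronic energies in the gas phase, barriers from the minimum at the reactant end of the path; both levels on geometries from B3LYP-D3(BJ)/def2-SVP. From B3LYP/def2-SVP to B3LYP-D3(BJ)/def2-SVP this step's barrier goes from 33.0 kcal/mol to 32.1 kcal/mol: by -0.9 kcal/mol. The 181 steps of its class computed alike show -0.4 kcal/mol in the median for that change, eight of ten between -1.1 kcal/mol and +0.1 kcal/mol: this step lies inside that span. A small median move, -0.4 kcal/mol: what counts on a next step of this class computed alike is the allowance, 0.7 kcal/mol around the barrier at B3LYP/def2-SVP with the median added: it held in eight of ten or more of these steps. This step's own sum, 32.6 kcal/mol, misses its barrier at B3LYP-D3(BJ)/def2-SVP by 0.5 kcal/mol: within the allowance; with nothing added the two barriers lie 0.9 kcal/mol apart; this step is itself among the 181 steps counted.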